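`CC(=O)/[CH:4]=[N+:2](/C)[O-:8].O=[N+]([O-])[CH:6]=[CH2:7]`

Look at the ring before anything else. The reacting atoms are C4, N2, O8, C7 and C6, and at the transition state they form a ring of five atoms, in the exo arrangement, with the acetyl carbonyl s-trans to the C4-N2 double bond. Where do these atoms come from? Three of them belong to one partner, `CC(=O)/[CH:4]=[N+:2](/C)[O-:8]`. There C4 carries the acetyl group and is drawn with a double bond to N2; N2 bears a methyl group and a formal positive charge, and O8 bears the formal negative charge. The other two belong to `O=[N+]([O-])[CH:6]=[CH2:7]`, in which C6 carries the nitro group and C7 is the methylene end of the double bond.

Now read the product, `CC(=O)[C@@H:4]1[N:2](C)[O:8][CH2:7][C@@H:6]1[N+](=O)[O-]`. It is a saturated ring of five members, with the acetyl and nitro groups on neighbouring carbons. What has to happen to get there? C4-C6 forms and O8-C7 forms. C4-N2 drops to a single bond, and C6-C7 drops to a single bond. N2-O8 is drawn single on both sides, so you leave it alone.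

That leaves you with questions. Where on the path does the transition state lie? How long are the two new bonds there, and what are their bond orders? How high is the barrier? And where does the energy stand when the ring is close to its final shape?

Two conventions, and then we walk. For the bonding, charges are IAO charges and bond orders are Wiberg bond orders in the IAO basis. For the energetics, energies are given in electronic energy at B3LYP-D3(BJ)/def2-SVP in the gas phase, unless something else is named, and a barrier is counted from the complex of the two partners.

Does the path have a stop on the way? In the calculation, the path runs in one stage. You have one saddle point to find, and the transition state lies at 52% of the stretch of the path in which the bonds change. As for its character, judged by how far the bond changes have come, the transition state is central.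

Go to the top of the path, then, and keep your eyes on the two gaps that are closing, the one between C4 and C6 and the one between O8 and C7. The computed path shows that at 51% of the stretch of the path in which the bonds change the electronic energy at B3LYP-D3(BJ)/def2-SVP in the gas phase is 12.4 kcal/mol above the complex of the two partners, with C4-C6 at 2.30 Å (bond order 0.31), O8-C7 at 1.93 Å (0.45).

What does that mean for the climb? For this geometry the calculation gives a 12.4 kcal/mol barrier in electronic energy above the complex of the two partners at B3LYP-D3(BJ)/def2-SVP in the gas phase. A second energy on the same geometry yields a 14.5 kcal/mol barrier in electronic energy above the complex of the two partners at ωB97M-V/def2-TZVP//B3LYP-D3(BJ)/def2-SVP in the gas phase.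

You may also ask at which place each new bond reaches its midpoint. For the carbon-carbon bond, C4-C6 is half changed at 64% of the stretch of the path in which the bonds change. For the oxygen-carbon bond, O8-C7 is half changed at 53% of that stretch.

Now move to the product end of the stretch. Look at the same two distances again, and at the energy that goes with them. Near the end of the path, at 97% of the stretch of the path in which the bonds change the electronic energy at B3LYP-D3(BJ)/def2-SVP in the gas phase is 11.7 kcal/mol below the complex of the two partners, with C4-C6 at 1.73 Å (bond order 0.84), O8-C7 at 1.48 Å (0.91).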